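On seeing the structures, the forecaster thought of a double bond adding across a carbonyl group within one molecule. The reactant is `CC(C)=C(N)OC(N)=O`, with labels `C[C:8](C)=[C:6](N)O[C:4](N)=[O:1]`. The product is `C[C:8]1(C)[O:1][C@:4]2(N)O[C@@:6]21N`.

Which bonds must change? Two new bonds are drawn in the product: C4-C6 forms and C8-O1 forms. C6-C8 drops to a single bond, and C4-O1 drops to a single bond. C4 and C6 are already joined through the bridging oxygen, so the new carbon-carbon bond closes a ring of three atoms. The bond from C8 to O1 closes a ring of four atoms that shares an edge with the small one. The four reacting atoms form a ring of four at the transition state.

How high would the climb be? The forecaster reasoned that so small a bicyclic frame would lie high above the open reactant. It reasoned further that neither new bond could form by a clean polar push. The forecaster concluded that the closure would behave like a four-centre process with no help from the amino or methyl groups. The barrier was therefore expected to stand above those of ordinary thermal cycloadditions.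

Where on the path would the saddle point lie? The forecaster argued that a costly product should pull the transition state toward itself. Both forming bonds were expected to be short there already. The forecaster thought that the carbon-carbon contact would be the more advanced of the two, since it would start from a short separation across the bridging oxygen.

What does the geometry look like? The calculation locates a saddle point with a single imaginary frequency of 805i cm-1, and the path runs in one stage. It gives lengths of 1.59 Å for C4-C6 and 2.13 Å for C8-O1 at the transition state. For comparison, the calculation gives a C4-C6 distance of 1.45 Å at the product end of the path and a C8-O1 distance of 1.48 Å.

How far have the bonds changed? In what comes next, the charges are IAO charges and the bond orders are of Wiberg's kind, in the IAO basis. According to the calculation, C4-C6 has made 68% of its change in bond order at the transition state, while C8-O1 has made 33% of its change in bond order. By the same count, the two forming bonds have made 50% of their change in bond order on average. The calculation also gives a synchronicity of 0.66 at the transition state.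

How does the charge sit on the four atoms? The calculation finds C8 with a charge of -0.07 e at the reactant end of the path and O1 with a charge of -0.49 e. At the saddle point it finds C8 with a charge of 0.25 e at the transition state and O1 with a charge of -0.61 e.

What does the step cost? A word on conventions: energies are given in electronic energy at B3LYP-D3(BJ)/def2-SVP in the gas phase, unless something else is named, and a barrier is counted from the minimum at the reactant end of the path. The calculation gives a barrier of 78.0 kcal/mol in electronic energy above the minimum at the reactant end of the path at B3LYP-D3(BJ)/def2-SVP in the gas phase. For the step as a whole it gives a reaction energy of 49.4 kcal/mol in electronic energy between the minima at the two ends of the path at B3LYP-D3(BJ)/def2-SVP in the gas phase. With two other functionals, on this one geometry the barrier in electronic energy above the minimum at the reactant end of the path in the gas phase comes to 79.2 kcal/mol at M06-2X/def2-TZVP, 76.1 kcal/mol at ωB97M-V/def2-TZVP and 78.0 kcal/mol at B3LYP-D3(BJ)/def2-SVP.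

Now the items one by one. On the barrier: the blind forecast of 58.0 kcal/mol for the barrier in electronic energy above the minimum at the reactant end of the path at B3LYP-D3(BJ)/def2-SVP in the gas phase came out 20.0 kcal/mol too low. On the place of the saddle point along the path: the blind forecast that the transition state would be late does not hold: the saddle point is central. On the carbon-carbon contact: the blind forecast of 1.95 Å for C4-C6 at the transition state came out 0.36 Å too long. On the carbon-oxygen contact: the forecast of 2.05 Å for C8-O1 came out 0.08 Å too short, which counts as a hit.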